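The 4-methoxyphenyl member: `COc1cc[c:7](-[c:4]2[n:6][o:8][c:1](=O)[o:5]2)cc1>>COc1cc[c:7]([N:6]=[C:4]=[O:5])cc1.O=[C:1]=[O:8]`. The 2-fluorophenyl member: `O=[c:1]1[o:8][n:6][c:4](-[c:7]2ccccc2F)[o:5]1>>O=[C:1]=[O:8].Fc1cccc[c:7]1[N:6]=[C:4]=[O:5]`. The two reactions shown share their class: either one, taken from left to right as drawn, is a loss of carbon dioxide from a dioxazolone to an isocyanate (the Lossen type).

In the 4-methoxyphenyl member and the 2-fluorophenyl member alike, the left-hand side is one molecule: a five-membered ring of C1, O8, N6, C4 and O5, with a carbonyl oxygen outside the ring on C1 and an aryl group on C4, attached through C7. The right-hand side of each holds two molecules: carbon dioxide, built from C1, O8 and that carbonyl oxygen, and an aryl isocyanate, in which C7 carries N6 and N6 is double-bonded to C4, itself double-bonded to O5. The new bond is C7-N6, which forms. C4-O5 and O8-C1 each rise to a double bond. Three bonds are lost: C7-C4, N6-O8 and C1-O5 break. The one group that is changed is the aryl group. In the 4-methoxyphenyl member a methoxy group stands on the ring carbon opposite C7, three ring bonds from it. In the 2-fluorophenyl member a fluorine stands on a ring carbon next to C7. The aryl group sits on C4 on the left-hand side and on N6 on the right-hand side, each an atom whose bonds change.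

Right-hand side less left-hand side, taken between the separate, relaxed molecules of the two sides: that is either member's reaction energy; only the level changes; the reaction energies stay electronic and in the gas phase; which member has the lower, that is the more negative, reaction energy is said only for differences above 1.0 kcal/mol; structures are not part of the comparison: reactants and products are those optimised at B3LYP-D3(BJ)/def2-SVP for both levels. At B3LYP-D3(BJ)/def2-SVP the 4-methoxyphenyl member shows a reaction energy of -38.9 kcal/mol, the 2-fluorophenyl member one of -43.7 kcal/mol: the 2-fluorophenyl member is lower in reaction energy by 4.8 kcal/mol. The 4-methoxyphenyl member's reaction energy at B3LYP-D3(BJ)/def2-TZVP amounts to -42.7 kcal/mol, the 2-fluorophenyl member's to -47.6 kcal/mol: the 2-fluorophenyl member is lower in reaction energy by 4.9 kcal/mol. Run the 2-fluorophenyl member's reaction forwards and the 4-methoxyphenyl member's backwards, on paper: the energy of that exchange is the 2-fluorophenyl member's reaction energy less the 4-methoxyphenyl member's. The step from B3LYP-D3(BJ)/def2-SVP to B3LYP-D3(BJ)/def2-TZVP changes the reaction energy of the 4-methoxyphenyl member by -3.8 kcal/mol and that of the 2-fluorophenyl member by -3.9 kcal/mol; the difference was -4.8 kcal/mol and becomes -4.9 kcal/mol: a change of 0.1 kcal/mol. Within the class (269 counted pairs from 190 reactions), one reaction energy shifts by 3.8 kcal/mol and a pair's difference by 0.1 kcal/mol (median sizes); in eight pairs out of ten the difference changes by 0.3 kcal/mol at most; of 104 pairs with a lower member at B3LYP-D3(BJ)/def2-SVP, that member is still the lower at B3LYP-D3(BJ)/def2-TZVP in 101, the other one in none, and the call is too close in 3; this pair is part of that count. For a pair of the class that was not counted, the difference at B3LYP-D3(BJ)/def2-TZVP can be put equal to the one at B3LYP-D3(BJ)/def2-SVP, a rule that is off by 0.3 kcal/mol or less eight times out of ten; of the 104 ranked pairs the ranking survives in 101; for a single reaction energy the median shift is 3.8 kcal/mol, two times the difference's 0.1 kcal/mol or more; the counts compare one setting with the other and give no verdict on either level. The rule, applied to this pair, misses by 0.1 kcal/mol, within the 0.3 kcal/mol allowed; the 2-fluorophenyl member stays the lower member, at B3LYP-D3(BJ)/def2-SVP and at B3LYP-D3(BJ)/def2-TZVP.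

How often such an estimate holds was counted on some computed cases of the class; for further cases it may hold less often.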